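A: Start from what is drawn, `CNC(=O)/[CH:4]=[CH:8]/[CH2:6][CH2:1]/[CH:7]=[CH:3]/C`. C4 carries the N-methyl amide group, and C4 is joined by a double bond to C8. C3 bears a methyl group and is joined by a double bond to C7. Between the two alkenes lie the methylene carbons C6 and C1.

B: And on the other side?

A: In `CNC(=O)[C@H:4]([C@@H:3](C)[CH:7]=[CH2:1])[CH:8]=[CH2:6]` the bond C3-C4 forms and C1-C6 breaks. C3-C7 drops to a single bond, and so C7-C1 rises to a double bond. C8-C4 drops to a single bond, and C6-C8 rises to a double bond. The reacting atoms form a ring of six atoms at the transition state, a chair. Both alkenes of the product are vinyl groups, and the amide carbonyl now hangs on a saturated carbon.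

B: What would one say about the energies from the drawing alone?

A: The forecaster reasoned that turning two internal alkenes into two terminal ones should cost energy. It reasoned that losing the conjugation of alkene and carbonyl should cost some on top, so it expected the product to lie above the reactant. For the barrier, the forecaster thought that the amide would stabilise the transition state and the reactant alike. It reasoned that the methyl group on C3 should add some compression at the new bond, and it expected these effects to cancel and leave the barrier near that of the unsubstituted diene.

B: Fix the convention before any energy.

A: Here it is: unless something else is named, an energy here is an electronic energy at ωB97M-V/def2-TZVP on geometries from B3LYP-D3(BJ)/def2-SVP in the gas phase, and a barrier is counted from the reactant at its lowest located minimum. For this saddle point the calculation finds a barrier of 38.2 kcal/mol in electronic energy above the reactant at its lowest located minimum at ωB97M-V/def2-TZVP//B3LYP-D3(BJ)/def2-SVP in the gas phase.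

B: Which settles one point.

A: On the height of the climb, the blind forecast of 33.0 kcal/mol for the barrier in electronic energy above the reactant at its lowest located minimum at ωB97M-V/def2-TZVP//B3LYP-D3(BJ)/def2-SVP in the gas phase was 5.2 kcal/mol too low. The blind forecast of 7.0 kcal/mol for the reaction energy in electronic energy between the separate, relaxed molecules of the two sides at ωB97M-V/def2-TZVP//B3LYP-D3(BJ)/def2-SVP in the gas phase was 4.2 kcal/mol too high.

B: Now change the kind of energy, one correction at a time.

A: With the zero-point term, going from electronic energy to electronic energy with zero-point energy at B3LYP-D3(BJ)/def2-SVP in the gas phase moves the barrier, counted from the reactant at its lowest located minimum, by 1.0 kcal/mol, which counts as about the same. Next, going from electronic energy to enthalpy at B3LYP-D3(BJ)/def2-SVP in the gas phase lowers the barrier, counted from the reactant at its lowest located minimum, by 1.6 kcal/mol. The harmonic free energy yields a barrier of 39.5 kcal/mol in free energy (harmonic, 1 atm) above the reactant at its lowest located minimum at ωB97M-V/def2-TZVP//B3LYP-D3(BJ)/def2-SVP in the gas phase. With the low modes treated after Grimme one obtains a barrier of 38.7 kcal/mol in free energy (low modes after Grimme, 1 atm) above the reactant at its lowest located minimum at ωB97M-V/def2-TZVP//B3LYP-D3(BJ)/def2-SVP in the gas phase.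

B: And the standard state?

A: The standard state for a dissolved species refers the free energy to a concentration of one mole per litre instead of the pressure of one atmosphere. On that footing the harmonic figure is a barrier of 39.5 kcal/mol in free energy (harmonic, 1 M) above the reactant at its lowest located minimum at ωB97M-V/def2-TZVP//B3LYP-D3(BJ)/def2-SVP in the gas phase.

B: Same geometries, other levels?

A: Side by side, the barrier in electronic energy above the reactant at its lowest located minimum in the gas phase, always with the saddle point and the minima on both sides as optimised at B3LYP-D3(BJ)/def2-SVP, comes to 32.1 kcal/mol at B3LYP-D3(BJ)/def2-SVP, 32.3 kcal/mol at B3LYP-D3(BJ)/def2-TZVP, 36.3 kcal/mol at M06-2X/6-31G(d) and 38.2 kcal/mol at ωB97M-V/def2-TZVP. As shifts, set against B3LYP-D3(BJ)/def2-SVP, B3LYP-D3(BJ)/def2-TZVP//B3LYP-D3(BJ)/def2-SVP moves the barrier, counted from the reactant at its lowest located minimum, by 0.2 kcal/mol, which counts as about the same, both in electronic energy in the gas phase. Lastly, set against B3LYP-D3(BJ)/def2-SVP, M06-2X/6-31G(d)//B3LYP-D3(BJ)/def2-SVP raises the barrier, counted from the reactant at its lowest located minimum, by 4.2 kcal/mol, both in electronic energy in the gas phase.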